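Notes for later, one pair. The fluoro member: `CO[C:9]1=[C:7](F)[CH2:6][C:1](=O)[O:5][CH2:3]1>>CO[C:9]([C:7](F)=[CH2:6])=[CH2:3].O=[C:1]=[O:5]`. The acetoxy member: `CO[C:9]1=[C:7](OC(C)=O)[CH2:6][C:1](=O)[O:5][CH2:3]1>>CO[C:9]([C:7](OC(C)=O)=[CH2:6])=[CH2:3].O=[C:1]=[O:5]`. The two reactions shown share their class: either one, taken from left to right as drawn, is a retro-hetero-Diels-Alder loss of carbon dioxide from a 3,6-dihydro-2-pyranone to a diene.

One thing separates the two structures: the group on C7, a fluoro group in the fluoro member and an acetoxy group in the acetoxy member. Left-hand side, both members: one molecule, a six-membered ring with an ester group built into it. Right-hand side: two molecules, an open-chain diene and carbon dioxide. Ring atoms, read off the labels: C1, O5, C3, C9, C7, C6, and back to C1. Two bonds are gone on the right: C6-C1 breaks and C3-O5 breaks. C1, O5 and the carbonyl oxygen on C1 make up the carbon dioxide, where O5-C1 rises to a double bond. C6, C7, C9 and C3 make up the diene's chain: C6-C7 rises to a double bond, C9-C3 rises to a double bond, and C7-C9 drops to a single bond. No pair of atoms becomes bonded that was unbonded on the left. On the left, the group stands on C7, a ring carbon double-bonded to C9. On the right, it stands on C7, an inner carbon of the diene, double-bonded to C6. Its atom is thus one whose bonds change, next to C6, whose bond to C1 is lost, and two bonds along from C3.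

Both reaction energies are defined alike: the difference between the separate, relaxed molecules of the two sides, with the left-hand side subtracted; reactants and products keep the structures optimised at B3LYP-D3(BJ)/def2-SVP, at whichever level their energy is computed; only the level changes; the reaction energies stay electronic and in the gas phase; lower means further towards the negative; at 1.0 kcal/mol or less apart, two reaction energies are too close to call. The fluoro member's reaction energy at B3LYP-D3(BJ)/def2-SVP amounts to -4.1 kcal/mol, the acetoxy member's to -1.0 kcal/mol; the two differ by 3.1 kcal/mol, with the fluoro member the lower. At B3LYP-D3(BJ)/def2-TZVP, -10.2 kcal/mol is computed as the reaction energy of the fluoro member, -6.3 kcal/mol as that of the acetoxy member: the fluoro member is lower in reaction energy by 3.9 kcal/mol. Subtracting the fluoro member's reaction energy from the acetoxy member's gives the energy of a formal exchange: the acetoxy member's reaction forwards, the fluoro member's backwards. The shifts from B3LYP-D3(BJ)/def2-SVP to B3LYP-D3(BJ)/def2-TZVP are -6.1 kcal/mol (the fluoro member) and -5.3 kcal/mol (the acetoxy member); that takes the difference from +3.1 kcal/mol to +3.9 kcal/mol: a change of 0.8 kcal/mol. For 387 pairs from 306 reactions of the class, a reaction energy shifts by 6.6 kcal/mol in the median, a difference by 0.3 kcal/mol (sizes only); eight in ten differences change by 0.8 kcal/mol at most; 285 pairs can be ranked at B3LYP-D3(BJ)/def2-SVP, and at B3LYP-D3(BJ)/def2-TZVP the ranking is unchanged in 259, reversed in none and lost, as too close, in 26; this pair is part of that count. If a further pair from the class is to be judged, estimate the difference at B3LYP-D3(BJ)/def2-TZVP by the one at B3LYP-D3(BJ)/def2-SVP; eight times out of ten the two lie within 0.8 kcal/mol; in 259 of the 285 ranked pairs the lower member stays the same; for a single reaction energy the median shift is 6.6 kcal/mol, two times the difference's 0.3 kcal/mol or more; whether either level is right in itself, these counts do not say. This pair: a change of 0.8 kcal/mol in the difference, within the 0.8 kcal/mol that covers eight pairs in ten; the ranking is the same both times: the fluoro member lies lower at B3LYP-D3(BJ)/def2-SVP and at B3LYP-D3(BJ)/def2-TZVP.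

How often such an estimate holds was counted on some computed cases of the class; for further cases it may hold less often.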